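`[N-:2]=[N+:3]=[O:9].COC(=O)[C:8](CO)=[CH2:1]`

O9-C1 and N2-C8: those are the two bonds you have to make, but where do they come from, and what becomes of C1-C8, O9-N3 and N2-N3, in `[N-:2]=[N+:3]=[O:9].COC(=O)[C:8](CO)=[CH2:1]>>COC(=O)[C@@:8]1(CO)[N:2]=[N:3][O:9][CH2:1]1`? The step drawn here, read from left to right, is a 1,3-dipolar cycloaddition of nitrous oxide to an alkene.

Take nitrous oxide on the left. It is a chain of three atoms with N3 in the middle. As drawn, the terminal nitrogen N2 carries the negative formal charge, N3 carries the positive one, and the terminal oxygen O9 has no formal charge. N2-N3 and O9-N3 are both drawn as double bonds.

And the alkene? Its double bond is C1-C8, and you can see at once that its two ends differ. C1 is a methylene end, with two hydrogens and nothing else. C8 has no hydrogen at all: it carries a methyl ester group, joined through the carbonyl carbon, and a hydroxymethyl group.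

Which end meets which atom? O9 meets C1, and the new bond O9-C1 forms. N2 meets C8, and the new bond N2-C8 forms. O9-N3 drops to a single bond, and C1-C8 drops to a single bond. N2-N3 is drawn as a double bond on both sides of the arrow.

What is new in the product? A ring of five atoms, closed by those two new bonds, with no formal charge left on either nitrogen. C8 now bears four different groups and is drawn with a defined configuration.

At the saddle point the reacting atoms form a ring of five atoms, and the ester carbonyl group there is s-trans to the reacting C1-C8 double bond.

The geometries come from B3LYP-D3(BJ)/def2-SVP; the barriers, electronic energies in the gas phase, count from the separated molecules. At B3LYP/def2-SVP this step's barrier is 28.6 kcal/mol, at B3LYP-D3(BJ)/def2-SVP 23.1 kcal/mol: a move by -5.5 kcal/mol. Of its class 75 steps are computed alike: for them that move has a median of -5.7 kcal/mol, and eight of ten lie between -6.5 kcal/mol and -4.7 kcal/mol: this step lies inside that span. Add the class's median to a barrier at B3LYP/def2-SVP: in eight of ten or more of these steps the sum lay within 1.0 kcal/mol of the barrier at B3LYP-D3(BJ)/def2-SVP; on a next step of the class allow for as much. For this step the sum is 22.9 kcal/mol and the barrier at B3LYP-D3(BJ)/def2-SVP 23.1 kcal/mol: 0.2 kcal/mol apart, within the allowance; without the median added the miss is 5.5 kcal/mol; this step is one of the 75 steps counted.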